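Ring closure on an aryl radical, notes for later.

The reaction as drawn: `N#Cc1c[nH]c2nc(nc(c21)-c1[c:1]c(c(cc1Cl)OC)OC[CH:9]=[CH2:7])SCC(N1CCC1)=O>>C(Sc1nc2c(c(c[nH]2)C#N)c(n1)-c1c(cc(OC)c2[c:1]1[C@@H:9]([CH2:7])CO2)Cl)C(=O)N1CCC1`

C1 is the ring carbon with the open valence, and it carries no hydrogen and no substituent. One neighbour of C1 bears the fused pyrimidine-pyrrole system, with its cyano group and its sulfur-linked amide side chain. The other neighbour bears the ether oxygen of the allyl group. That oxygen leads through a methylene group to C9, and C9 is double-bonded to the terminal C7. Chlorine sits next to the carbon bearing the fused system, and a methoxy group sits next to the carbon bearing the allyl oxygen.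

The change drawn is an attack of an aryl radical on an allyl group that makes a five-membered ring.

One bond forms, C9-C1, and no bond breaks. C1 meets the internal alkene carbon C9, and C7 lies outside the new ring as a methylene end with the open valence. C7-C9 drops to a single bond.

How close are C9 and C1 in the transition state, and how much has the alkene bond stretched there? The transition state has a C9-C1 length of 2.36 Å at the transition state and C7-C9 at 1.34 Å at the transition state. For comparison, the alkene carbons give a C7-C9 separation of 1.32 Å at the reactant end. The new ring gives C9-C1 of length 1.52 Å at the product end of the path and C7-C9 at 1.49 Å in the path's last minimum.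

How high does the barrier lie, and where does the step finish in energy? For the numbers here, barriers count from the reactant-side minimum, in gas-phase free energy (298 K, 1 atm, low modes treated after Grimme). Both geometries and energies were taken from a neural network potential, OrbMol v2. The calculation puts the step at a barrier of 2.7 kcal/mol. The balance of the step is a reaction energy that comes to -34.2 kcal/mol between the path's two minima. The path was followed from a single starting conformer. The potential mimics ωB97M-V/def2-TZVPD.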